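How high is the barrier of this step, when one saddle point can be quoted as several different numbers?

Begin with the reaction as drawn: `COC(=O)[N-:9][N+:4](C)=[CH2:8].CN(C)[CH:6]=[CH2:3]>>COC(=O)[N:9]1[N:4](C)[CH2:8][C@@H:6](N(C)C)[CH2:3]1`. N9 carries the ester group and the formal negative charge. Its neighbour N4 carries a methyl group and the formal positive charge, and N4 is double-bonded to the methylene end C8. In the other partner, C6 carries the dimethylamino group and is double-bonded to the terminal carbon C3.

As drawn, from left to right, this step is a 1,3-dipolar cycloaddition of an azomethine imine to an alkene.

C8-C6 forms and N9-C3 forms, while C8-N4 and C6-C3 each drop to a single bond. The product contains a five-membered ring.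

The forecaster reasoned that the dimethylamino group would make C3 the nucleophilic end of the alkene. It judged C8 to be the electrophilic end of the dipole and N9 the nucleophilic end. It concluded that joining C8 to C6 and N9 to C3 would be the mismatched orientation, and it expected a barrier raised by that mismatch. It also reasoned that two small partners and a reactive dipole would keep that barrier in check. The forecaster reasoned that exchanging a pi bond and the delocalization of the dipole for two sigma bonds would make the step run downhill.

To put a number on the climb, we first fix a convention: the level is ωB97M-V/def2-TZVP//B3LYP-D3(BJ)/def2-SVP in the gas phase, the energies are given in electronic energy and a barrier is counted from the separated molecules, unless something else is named. The transition state computed for this step is the endo one. The calculation finds a barrier that comes to 15.2 kcal/mol in electronic energy above the separated molecules at ωB97M-V/def2-TZVP//B3LYP-D3(BJ)/def2-SVP in the gas phase. The blind forecast of 19.0 kcal/mol for the barrier in electronic energy above the separated molecules at ωB97M-V/def2-TZVP//B3LYP-D3(BJ)/def2-SVP in the gas phase was 3.8 kcal/mol too high.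

Now keep the saddle point and change the kind of energy. With zero-point energy included, the step shows a barrier that comes to 16.6 kcal/mol in electronic energy with zero-point energy above the separated molecules at ωB97M-V/def2-TZVP//B3LYP-D3(BJ)/def2-SVP in the gas phase.

The enthalpy of activation is the difference in enthalpy between the saddle point and the separated molecules, with the vibrational, rotational and translational energy at the chosen temperature included. For this step it appears as a barrier that comes to 16.0 kcal/mol in enthalpy above the separated molecules at ωB97M-V/def2-TZVP//B3LYP-D3(BJ)/def2-SVP in the gas phase. Harmonic free energy brings a barrier that comes to 29.8 kcal/mol in free energy (harmonic, 1 atm) above the separated molecules at ωB97M-V/def2-TZVP//B3LYP-D3(BJ)/def2-SVP in the gas phase. A separate treatment of the low modes gives a barrier that comes to 30.3 kcal/mol in free energy (low modes after Grimme, 1 atm) above the separated molecules at ωB97M-V/def2-TZVP//B3LYP-D3(BJ)/def2-SVP in the gas phase. A change of standard state then gives a barrier that comes to 27.9 kcal/mol in free energy (harmonic, 1 M) above the separated molecules at ωB97M-V/def2-TZVP//B3LYP-D3(BJ)/def2-SVP in the gas phase. With the low modes treated separately, the same change gives a barrier that comes to 28.4 kcal/mol in free energy (low modes after Grimme, 1 M) above the separated molecules at ωB97M-V/def2-TZVP//B3LYP-D3(BJ)/def2-SVP in the gas phase.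

Next, keep the geometries and change the method. The barrier in electronic energy above the separated molecules in the gas phase, always with the saddle point and the minima on both sides as optimised at B3LYP-D3(BJ)/def2-SVP, comes to 8.4 kcal/mol at B3LYP-D3(BJ)/def2-SVP, 13.8 kcal/mol at M06-2X/6-311+G(d,p), 16.3 kcal/mol at M06-2X/def2-TZVP and 15.2 kcal/mol at ωB97M-V/def2-TZVP. Going from B3LYP-D3(BJ)/def2-SVP to M06-2X/6-311+G(d,p)//B3LYP-D3(BJ)/def2-SVP, in electronic energy in the gas phase, raises the barrier, counted from the separated molecules, by 5.4 kcal/mol. Going from B3LYP-D3(BJ)/def2-SVP to M06-2X/def2-TZVP//B3LYP-D3(BJ)/def2-SVP, in electronic energy in the gas phase, raises the barrier, counted from the separated molecules, by 7.9 kcal/mol.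

Continuum solvent comes last. First, the barrier, counted from the separated molecules, rises by 4.6 kcal/mol on the way from the gas phase into a conductor-like polarizable continuum model of acetonitrile, at B3LYP-D3(BJ)/def2-SVP, in electronic energy. For the same solvent in its other model, the barrier, counted from the separated molecules, rises by 4.1 kcal/mol on the way from the gas phase into the SMD (solvation model based on density) continuum model of acetonitrile, at B3LYP-D3(BJ)/def2-SVP, in electronic energy. Turning to the second solvent, the barrier, counted from the separated molecules, rises by 2.5 kcal/mol on the way from the gas phase into a conductor-like polarizable continuum model of toluene, at B3LYP-D3(BJ)/def2-SVP, in electronic energy. In that solvent's other model, the barrier, counted from the separated molecules, rises by 2.0 kcal/mol on the way from the gas phase into the SMD (solvation model based on density) continuum model of toluene, at B3LYP-D3(BJ)/def2-SVP, in electronic energy.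

Where does the step lead? The geometry's own level gives a reaction energy that comes to -29.7 kcal/mol in electronic energy between the minima at the two ends of the path at B3LYP-D3(BJ)/def2-SVP in the gas phase. The path shows a reaction energy that comes to -34.7 kcal/mol in electronic energy between the minima at the two ends of the path at ωB97M-V/def2-TZVP//B3LYP-D3(BJ)/def2-SVP in the gas phase. The step also has a reaction energy that comes to -45.3 kcal/mol in electronic energy between the separate, relaxed molecules of the two sides at ωB97M-V/def2-TZVP//B3LYP-D3(BJ)/def2-SVP in the gas phase. The blind forecast of -36.0 kcal/mol for the reaction energy in electronic energy between the separate, relaxed molecules of the two sides at ωB97M-V/def2-TZVP//B3LYP-D3(BJ)/def2-SVP in the gas phase was 9.3 kcal/mol too high.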